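Notes to self on `Cl[c:4]1o[cH:9][cH:6][cH:1]1.c1csc([CH:5]=[O:7])c1>>Cl[C@:4]12O[C@H:9]([CH:6]=[CH:1]1)[C@H:5](c1cccs1)[O:7]2`. Start with what sits on the reacting atoms. In `Cl[c:4]1[cH:1][cH:6][cH:9]o1` C4 carries the chlorine and is bonded to the ring oxygen; C9 is the other carbon next to that oxygen and carries a hydrogen; C1 and C6 lie between them. In `[O:7]=[CH:5]c1cccs1` C5 is the aldehyde carbon, bonded to the thiophene ring, and O7 is its oxygen. Two bonds form: C9-C5 closes and C4-O7 closes. Inside the old furan, C6-C1 rises to a double bond. C5-O7 drops to a single bond. The reacting atoms make a ring of six at the transition state, endo. In the product `Cl[C@@:4]12[CH:1]=[CH:6][C@@H:9](O1)[C@H:5](c1cccs1)[O:7]2` C4 bears chlorine and two oxygens.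

The forecaster reasoned that the furan would be a reluctant diene because it gives up its cyclic delocalisation. The forecaster argued that the aldehyde should be a reluctant partner as well, since its pi bond was thought to be strong. It reasoned that chlorine would make the diene less nucleophilic, and that the thienyl group would help the carbonyl only mildly. From this one would expect a barrier at the upper end for such cycloadditions. The reaction energy was expected to be close to zero and slightly negative.

Convention before any energy: what follows is electronic energy at ωB97M-V/def2-TZVP on geometries from B3LYP-D3(BJ)/def2-SVP in the gas phase wherever nothing else is named, with each barrier counted from the separated molecules. At the saddle point the calculation finds a 25.7 kcal/mol barrier in electronic energy above the separated molecules at ωB97M-V/def2-TZVP//B3LYP-D3(BJ)/def2-SVP in the gas phase. On the height: the blind forecast of 28.0 kcal/mol for the barrier in electronic energy above the separated molecules at ωB97M-V/def2-TZVP//B3LYP-D3(BJ)/def2-SVP in the gas phase lies 2.3 kcal/mol over the calculated value. For the balance between the two sides there is a 3.1 kcal/mol reaction energy in electronic energy between the separate, relaxed molecules of the two sides at ωB97M-V/def2-TZVP//B3LYP-D3(BJ)/def2-SVP in the gas phase. The blind forecast of -1.0 kcal/mol for the reaction energy in electronic energy between the separate, relaxed molecules of the two sides at ωB97M-V/def2-TZVP//B3LYP-D3(BJ)/def2-SVP in the gas phase lies 4.1 kcal/mol under the calculated value.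

Now the same saddle point in other kinds of energy. Going from electronic energy to electronic energy with zero-point energy at B3LYP-D3(BJ)/def2-SVP in the gas phase raises the barrier, counted from the separated molecules, by 1.1 kcal/mol. Next, going from electronic energy to enthalpy at B3LYP-D3(BJ)/def2-SVP in the gas phase moves the barrier, counted from the separated molecules, by 0.4 kcal/mol, which counts as about the same. With free energy, going from electronic energy to free energy (harmonic, 1 atm) at B3LYP-D3(BJ)/def2-SVP in the gas phase raises the barrier, counted from the separated molecules, by 14.3 kcal/mol. Treating the low modes differently, going from electronic energy to free energy (low modes after Grimme, 1 atm) at B3LYP-D3(BJ)/def2-SVP in the gas phase raises the barrier, counted from the separated molecules, by 15.2 kcal/mol. The standard state is the reference concentration or pressure at which every species is taken, and for dissolved species the usual choice is one mole per litre. In that standard state the step has a 38.1 kcal/mol barrier in free energy (harmonic, 1 M) above the separated molecules at ωB97M-V/def2-TZVP//B3LYP-D3(BJ)/def2-SVP in the gas phase.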